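In `O=[S@:6](C1CCCC1)[O:4][CH2:2][C:7]#[CH:3]>>O=[S@@:6](C1CCCC1)([CH:3]=[C:7]=[CH2:2])=[O:4]`, the bond to be made is C3-S6 and the bond to be broken is C2-O4. The step drawn here, read from left to right, is a [2,3] rearrangement of a propargyl sulfinate to an allenyl sulfone. On the left stands the sulfinate ester: S6 carries a cyclopentyl ring, one doubly bonded oxygen and the singly bonded O4. O4 links S6 to the propargyl chain, in which C2 is a methylene carbon bonded to C7, and C7 is joined by a triple bond to C3, a terminal carbon with one hydrogen. On the right stands the sulfone: S6 carries the cyclopentyl ring, two doubly bonded oxygens, one of which is O4, and the allenyl chain. In that chain C3 bears one hydrogen, C7 is the central allene carbon, and C2 is a terminal methylene carbon with two hydrogens. The new bond C3-S6 is a single bond, and with C2-O4 gone, O4 is bonded to S6 alone. C7-C2 rises to a double bond, and O4-S6 rises to a double bond. C3-C7, a triple bond on the left, is a double bond on the right. The comparison is of electronic energies in the gas phase; the geometries come from B3LYP-D3(BJ)/def2-SVP and stay the same at both levels; reaction energies are differences between the reactant and the product, each at its lowest located minimum. This step's reaction energy reads -0.7 kcal/mol at B3LYP/def2-SVP and -1.5 kcal/mol at B3LYP-D3(BJ)/def2-SVP; that is a shift of -0.8 kcal/mol. In this class, with 78 steps counted, the shift has its median at -2.6 kcal/mol; -4.3 kcal/mol to -0.1 kcal/mol holds eight of ten; among those counted, this step lies inside that span. For a further step in this class, its reaction energy at B3LYP/def2-SVP less 2.6 kcal/mol stands for the one at B3LYP-D3(BJ)/def2-SVP, allowing 2.5 kcal/mol, that span's farthest reach from its median; the margin is on the shift between the two levels alone, not on how accurate either level is. For this step the rule yields -0.7 kcal/mol less 2.6 kcal/mol, that is -3.3 kcal/mol; the value computed at B3LYP-D3(BJ)/def2-SVP is -1.5 kcal/mol; 1.8 kcal/mol apart, inside the margin. Oxidised sulfur needs a larger basis than def2-SVP. This step's reaction energy is better taken from ωB97M-V/def2-TZVP, which on the same geometries gives -15.2 kcal/mol.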